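Start with what the drawing shows. In the reactant `N[O:3][C:7](=O)[N:5]=[CH2:6]`, C7 carries a carbonyl oxygen, the oxygen O3 and the nitrogen N5. O3 bears an amino group on its other side. N5 is doubly bonded to the terminal methylene carbon C6. In the product `N[O:3][CH2:6][N:5]=[C:7]=O`, O3 still holds its amino group but now sits on C6, which has become a saturated methylene between O3 and N5.

Which bonds must change? C6-O3 forms and C7-O3 breaks. C6-N5 drops to a single bond, and C7-N5 rises to a double bond. The reacting atoms O3, C7, N5 and C6 make a ring of four atoms at the transition state.

What would one expect from these structures alone? The forecaster reasoned that C6 should be a good electrophile, since it thought an imine carbon on an acyl nitrogen would be electron poor. It reasoned that the lone pairs of O3 could reach that carbon. The forecaster therefore expected the oxygen to begin bonding to C6 before its bond to C7 had stretched. The departure from C7 was expected to come afterwards, as the nitrogen lone pair would push toward C7. The forecaster thought a ring of four atoms would be costly, though it expected the lone-pair route to soften that cost. It expected a saddle point near the middle of the path and a single continuous event.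

Two conventions are needed to follow the path. On energies: unless something else is named, an energy here is an electronic energy at B3LYP-D3(BJ)/def2-SVP in the gas phase, and a barrier is counted from the minimum at the reactant end of the path. On bonding: bond orders are Wiberg bond orders in the IAO basis.

Where do O3 and its two carbon partners stand at the start of the stretch? The calculation gives this position: 2% into the stretch of the path in which the bonds change, the electronic energy at B3LYP-D3(BJ)/def2-SVP in the gas phase stands at 16.0 kcal/mol above the minimum at the reactant end of the path; C6-O3 is 2.32 Å long (bond order 0.04), C7-O3 is 1.40 Å long (0.97).

How high is the top? The calculation gives a barrier of 41.1 kcal/mol in electronic energy above the minimum at the reactant end of the path at B3LYP-D3(BJ)/def2-SVP in the gas phase. The second method, on the same geometry, gives a barrier of 44.3 kcal/mol in electronic energy above the minimum at the reactant end of the path at ωB97M-V/def2-TZVP//B3LYP-D3(BJ)/def2-SVP in the gas phase. On the height, the blind forecast of 33.0 kcal/mol for the barrier in electronic energy above the minimum at the reactant end of the path at B3LYP-D3(BJ)/def2-SVP in the gas phase came out 8.1 kcal/mol too low.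

Where on the path does that top lie? According to the calculation, the transition state comes at 48% of the stretch of the path in which the bonds change. On its position, the blind forecast that the transition state would be central holds: judged by how far the bond changes have come, the transition state is central.

Do the two bonds to O3 change in sequence? The calculation places their midpoints: C6-O3 is half changed at 49% of the stretch of the path in which the bonds change, and C7-O3 is half changed at 51% of that stretch. On the sequence, the blind forecast that C6-O3 would change before C7-O3 along the path stays open: the calculation does not settle it.

Is there any pause on the way? On the shape of the path, the forecast that the path would run in one stage holds: the path has a single stage.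

What remains is the product end, where the thing to look at is again the distance of O3 from each carbon. The calculation finds that 97% into the stretch of the path in which the bonds change, the electronic energy at B3LYP-D3(BJ)/def2-SVP in the gas phase stands at 15.8 kcal/mol above the minimum at the reactant end of the path; C6-O3 is 1.45 Å long (bond order 0.92), C7-O3 is 2.09 Å long (0.09).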